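`COC(=O)[N-:4]/[N+:8](C)=[N:3]/C.N#CC[CH:5]=[CH2:6]>>COC(=O)[N:4]1[N:8](C)[N:3](C)[C@@H:5](CC#N)[CH2:6]1`

`C/[N:3]=[N+:8](\C)[N-:4]C(=O)C(F)(F)F.N#CC[CH:5]=[CH2:6]>>C[N:3]1[N:8](C)[N:4](C(=O)C(F)(F)F)[CH2:6][C@H:5]1CC#N`

One class holds both reactions shown: taken from left to right as drawn, either one is a 1,3-dipolar cycloaddition of an azimine to an alkene.

The single change between the two structures is the group on N4: methoxycarbonyl in the methoxycarbonyl member, trifluoroacetyl in the trifluoroacetyl member. On the left-hand side of each reaction stand two separate molecules. One is the azimine, a chain of three nitrogens, N3, N8 and N4, with a double bond between N3 and N8, a positive formal charge on N8 and a negative one on N4; N3 and N8 each carry a methyl group. The other is the alkene, with a double bond between C5 and C6; C5 carries a cyanomethyl group and C6 is a methylene end. On the right-hand side stands one molecule, a five-membered ring of three nitrogens and two carbons, with no formal charges. Two bonds are new, N3-C5 and N4-C6, and they close the ring, which runs N4, N8, N3, C5, C6. N3-N8 drops to a single bond, and C5-C6 drops to a single bond. The changed group sits directly on N4, an atom that takes a new bond: on the left at the end of the nitrogen chain, on the right on a ring nitrogen bonded to C6 and N8. Its carbonyl carbon is the atom bonded to N4, and the part that differs, the methoxy group or the trifluoromethyl group, stands on that carbonyl carbon.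

At neither level is a structure relaxed again: reactants and products stand as optimised at B3LYP-D3(BJ)/def2-SVP; a difference of 1.0 kcal/mol or less is too close to call; above that, the lower reaction energy is the more negative or less positive one; what is compared throughout is the electronic reaction energy in the gas phase; both reaction energies are defined alike: the difference between the separate, relaxed molecules of the two sides, with the left-hand side subtracted.

At B3LYP-D3(BJ)/def2-SVP the methoxycarbonyl member shows a reaction energy of -44.9 kcal/mol, the trifluoroacetyl member one of -46.9 kcal/mol; the two differ by 2.0 kcal/mol, with the trifluoroacetyl member the lower.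

At ωB97M-V/def2-TZVP, -45.3 kcal/mol is computed as the reaction energy of the methoxycarbonyl member, -47.1 kcal/mol as that of the trifluoroacetyl member; the two differ by 1.8 kcal/mol, with the trifluoroacetyl member the lower.

The trifluoroacetyl member's reaction energy less the methoxycarbonyl member's equals the energy of an exchange on paper, in which the trifluoroacetyl member's reaction runs forwards and the methoxycarbonyl member's backwards.

As the level changes, the methoxycarbonyl member's reaction energy shifts by -0.4 kcal/mol, the trifluoroacetyl member's by -0.2 kcal/mol; the difference between the two changes by 0.2 kcal/mol, from -2.0 kcal/mol to -1.8 kcal/mol.

For this class the count runs over 289 pairs, which draw on 214 reactions: a pair's difference changes by a median of 0.8 kcal/mol, against 1.4 kcal/mol for a reaction energy alone, both as sizes; in eight pairs out of ten the change is 1.4 kcal/mol or less; of 224 pairs with a lower member at B3LYP-D3(BJ)/def2-SVP, that member is still the lower at ωB97M-V/def2-TZVP in 203, the other one in none, and the call is too close in 21; this pair was itself counted.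

In the case of one more pair from this class, take the difference as it stands at B3LYP-D3(BJ)/def2-SVP and use that value at ωB97M-V/def2-TZVP: eight pairs out of ten stay within 1.4 kcal/mol; the lower member stays the lower in 203 of 224 pairs that can be ranked; single reaction energies are shifted more, but less than twice as much: 1.4 kcal/mol against 0.8 kcal/mol in the median; the 1.4 kcal/mol reflects how the differences scatter, not how accurate either level is.

For this pair the rule is off by 0.2 kcal/mol, a miss within the 1.4 kcal/mol that covers eight pairs in ten; and the trifluoroacetyl member keeps the lower reaction energy from B3LYP-D3(BJ)/def2-SVP to ωB97M-V/def2-TZVP.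

How often such an estimate holds was counted on some computed cases of the class; for further cases it may hold less often.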